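Bonds to make and break, by label, in `N#C[c:5]1[cH:3][cH:8]o[cH:1]1.CC1(C)CC(C)(C)[C:2]1=[S:7]>>CC1(C)CC(C)(C)[C:2]12[C@H:8]1O[C@H:1]([C:5](C#N)=[CH:3]1)[S:7]2`: C8-C2 and C1-S7 are made, and no pair of atoms comes apart. The step drawn here, read from left to right, is a hetero-Diels-Alder reaction of a diene with a thiocarbonyl compound.

The diene partner is `N#C[c:5]1[cH:3][cH:8]o[cH:1]1`, a furan: a five-membered ring of one oxygen and four carbons. The oxygen sits between C1 and C8, and each of these two carbons carries one hydrogen. C1 is bonded to C5, which bears the cyano group. C8 is bonded to C3, which bears a hydrogen, and C3 and C5 are bonded to each other. The diene runs C1, C5, C3, C8, with C1 and C8 as its two ends.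

The thiocarbonyl partner is `CC1(C)CC(C)(C)[C:2]1=[S:7]`, a four-membered carbon ring with C2 as the ring carbon double-bonded to S7. Both ring neighbours of C2 are quaternary carbons with two methyl groups each, and the fourth ring member is a methylene.

C2-S7 drops to a single bond. In the furan ring, C8-C3 drops to a single bond, C5-C1 drops to a single bond, and C3-C5 rises to a double bond.

The product `CC1(C)CC(C)(C)[C:2]12[S:7][C@@H:1]1O[C@H:8]2[CH:3]=[C:5]1C#N` has a new six-membered ring of C2, C8, C3, C5, C1 and S7, and the oxygen bridges C1 and C8. C2 is now a spiro centre bearing S7, C8 and its two neighbours in the four-membered ring. C8 bears C2, the oxygen, C3 and a hydrogen, while C1 bears S7, the oxygen, C5 and a hydrogen.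

Gas phase, electronic energies, barriers from the separated molecules; the geometries come from B3LYP-D3(BJ)/def2-SVP. Between B3LYP/def2-SVP and B3LYP-D3(BJ)/def2-SVP this step's barrier moves by -11.6 kcal/mol: from 27.5 kcal/mol to 15.9 kcal/mol. Over 148 steps of the class, computed alike, that change has a median of -12.4 kcal/mol; its middle eight tenths run from -14.7 kcal/mol to -9.6 kcal/mol: this step lies inside that span. What carries over to a next step computed alike is the barrier at B3LYP/def2-SVP plus the class's median, with an allowance of 2.8 kcal/mol, as an estimate of the barrier at B3LYP-D3(BJ)/def2-SVP: among the steps counted the allowance covered eight of ten or more. For this step the sum of 27.5 kcal/mol and the median is 15.1 kcal/mol; the barrier at B3LYP-D3(BJ)/def2-SVP is 15.9 kcal/mol, 0.8 kcal/mol away, within the allowance; without the median the distance is 11.6 kcal/mol. This step belongs to the 148 steps counted.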